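Let us put on the board what the forecaster could see, and what not. It could see the reactant `C1O[C@H:4]1[CH2:2][O:1][CH3:8]`, an oxirane whose ring carbon C4 carries one hydrogen, H4, and a methoxymethyl arm. It could see the three products `C=O`, `C=C1CO1` and `[H][H]`. It was also handed the list of bonds that change. It saw no length, no bond order, no charge and no energy.

We read the drawing ourselves before we listen to it. From C4 we go to C2, from C2 to O1, from O1 to C8, and C8 carries H8. With H4 on C4, that makes six reacting atoms, and they close a ring of six at the transition state. The H8-H4 bond forms. The C4-H4 bond breaks, the C8-H8 bond breaks, and the O1-C2 bond breaks. C2-C4 rises to a double bond, which gives the methylene group outside the three-membered ring. C8-O1 rises to a double bond, which gives the carbonyl group of formaldehyde.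

Now the forecast. The forecaster reasoned that eliminations of molecular hydrogen of this kind carry high barriers because the bond between the two hydrogens would form only at an advanced stage. It thought that the ring oxygen next to C4 would offer no useful conjugation, and it thought that a simple alkyl ether would offer nothing either. The forecaster concluded that nothing would bring the barrier down substantially, and on that reasoning it guessed its barrier. On the position of the saddle point, the forecaster argued that trading three single bonds for one bond between hydrogens and two pi bonds should cost energy. The forecaster inferred that the transition state should therefore be late. It expected the carbon-oxygen bond to be substantially stretched there, and it expected the two hydrogens to sit close to one another.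

The energies at ωB97X-D3/def2-TZVP are enthalpies in the gas phase, each side as the set optimised it, the molecules of a side together as one complex: the energies and the saddle point come from the data set of Grambow, Pattanaik and Green, which checked that the motion of the imaginary mode fits the bonds that change and reports no path followed down from the saddle point. Ours, at B3LYP-D3(BJ)/def2-SVP on the set's geometries, are the bond orders (Wiberg, IAO basis), the IAO charges and any energy named at that level.

We take the geometry of the six-membered arrangement before anything else. In the reactant we have an O1-C2 distance of 1.40 Å in the reactant and a C4-H4 distance of 1.09 Å, with a C8-H8 distance of 1.09 Å. For the saddle point the calculation gives lengths of 0.90 Å for H8-H4 and 1.42 Å for C4-H4 and 2.18 Å for O1-C2 and 1.44 Å for C8-H8 at the transition state. For the hydrogen molecule the calculation gives an H8-H4 distance of 0.75 Å in the products' complex.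

How far has each bond come? On the breaking carbon-oxygen bond and the forming hydrogen pair: O1-C2 stands at 69% of its change in bond order at the transition state, and H8-H4 stands at 47% of its change in bond order. On the two bonds from carbon to hydrogen: C4-H4 stands at 61% of its change in bond order, and C8-H8 stands at 60% of its change in bond order. C4-H4 and C8-H8 are about equally far along at the transition state. On the whole set: on average the four forming and breaking bonds stand at 59% of their change in bond order at the transition state. The calculation also gives a synchronicity of 0.93 at the transition state. For the two bonds that gain double-bond character it gives a C2-C4 bond order of 1.47 at the transition state and a C8-O1 bond order of 1.53.

Where does the charge sit? On the carbon that lets the oxygen go, the calculation gives a charge of -0.04 e on C2 in the reactant and a charge of -0.22 e on C2 at the transition state. On the oxygen itself it gives a charge of -0.38 e on O1 in the reactant and a charge of -0.45 e on O1 at the transition state.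

Now the energies. The calculation gives an 86.3 kcal/mol barrier above the reactant. For the step as a whole it gives a reaction energy of 41.4 kcal/mol. For the way back it gives a reverse barrier of 44.9 kcal/mol above the products' complex.

That leaves the four items, one at a time. On the height: the blind forecast of 70.0 kcal/mol for the barrier was 16.3 kcal/mol too low. On the hydrogen pair: the blind forecast of 1.05 Å for H8-H4 at the transition state was 0.15 Å too long, which counts as a hit. On the carbon-oxygen bond: the forecast of 2.00 Å for O1-C2 was 0.18 Å too short. On where the saddle point stands: the blind forecast that the transition state would be late does not hold: this is a central transition state.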